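`COC(OC)[C:2]#[N+:7][N-:1]/[C:9](OC)=[N:5]/C`

The labelled drawing places a dimethoxymethyl group on C2, a methoxy group on C9 and a methyl group on N5: `COC(OC)[C:2]#[N+:7][N-:1]/[C:9](OC)=[N:5]/C>>COC(OC)[c:2]1[n:5](C)[c:9](OC)[n:1][n:7]1`. The step drawn here, read from left to right, is a ring closure of an N-imidoyl nitrile imine to a 4H-1,2,4-triazole. In the reactant `C/[N:5]=[C:9](/[N-:1][N+:7]#[C:2]C(OC)OC)OC`, C2 is triply bonded to N7, which carries the formal positive charge, and the neighbouring N1 carries the formal negative charge. N1 is bonded to C9, and C9 is doubly bonded to N5, giving an open chain of five atoms with C2 and N5 at its ends. The one new bond is C2-N5, which closes the five-membered ring of the product `CO[c:9]1[n:1][n:7][c:2](C(OC)OC)[n:5]1C`. N1-C9 rises to a double bond and C9-N5 drops to a single bond. C2-N7 is drawn triple in the reactant and double in the product. C2 has two neighbours in the reactant, N7 and the carbon of the dimethoxymethyl group, and three in the product. N5 likewise has two neighbours in the reactant and three in the product. The product bears no formal charge. All barriers rest on electronic energies from B3LYP-D3(BJ)/def2-SVP; every barrier is taken from the reactant at its lowest located minimum; nothing was optimised in a solvent model: the gas-phase geometries are kept, and the energy in such a model is computed on them as they are. This step has a barrier of 8.2 kcal/mol in the gas phase and one of 7.9 kcal/mol in a conductor-like polarizable continuum model of acetonitrile, and the shift is -0.3 kcal/mol. Among the steps counted for the class, 65 in all, a median shift of +0.9 kcal/mol is found, and a span of +0.1 kcal/mol to +1.4 kcal/mol for eight of ten; this step belongs to those counted and lies below that span. With a further step of the class in view, add 0.9 kcal/mol to the value in the gas phase, and the result estimates that step's barrier in the conductor-like model of acetonitrile, the margin being 0.8 kcal/mol, the span's greatest distance from the median; the margin tells how well the one medium's barrier can stand in for the other's, nothing on the continuum model's accuracy; more than half of the median shift is margin here (0.8 kcal/mol of 0.9 kcal/mol): the direction carries to a further step, the size much less so. On the present step 8.2 kcal/mol plus 0.9 kcal/mol comes out at 9.1 kcal/mol, while the conductor-like model of acetonitrile gives 7.9 kcal/mol, and that leaves 1.2 kcal/mol, outside the margin; with nothing added the gap would be 0.3 kcal/mol: on this step the rule does worse than leaving the barrier as it is.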